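In `C[n:1]1[n:7][c:2](-c2cccc(F)c2)[o:3][c:8]1=O>>C[N-:1][N+:7]#[C:2]c1cccc(F)c1.O=[C:8]=[O:3]`, a methyl group sits on N1 and a meta-fluorophenyl group sits on C2. The step drawn here, read from left to right, is a loss of carbon dioxide from a 1,3,4-oxadiazol-2(3H)-one to a nitrile imine.

The left side is one molecule, `C[n:1]1[n:7][c:2](-c2cccc(F)c2)[o:3][c:8]1=O`, built on a five-membered ring with an oxygen atom double-bonded to one ring carbon. That carbon is C8, the carbonyl carbon, and it is attached to N1 on one side. O3 is the ring oxygen, attached to C2. No ring atom carries a hydrogen, and the molecule as drawn has no formal charges. Two bonds break: C2-O3 and N1-C8. Both are ring bonds, so the ring opens at two places and comes apart into two molecules. No bond appears on the right between atoms that were unbonded on the left.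

One product is `O=[C:8]=[O:3]`, carbon dioxide, which contains C8, O3 and the carbonyl oxygen. C8-O3 rises to a double bond, so C8 ends with a double bond to each oxygen. The other product is `C[N-:1][N+:7]#[C:2]c1cccc(F)c1`, the nitrile imine, an open chain. C2-N7, drawn double in the ring, rises to a triple bond. N7 carries a positive formal charge in this product, and N1 carries a negative one.

The class is one in which one molecule becomes two; everything here is at B3LYP-D3(BJ)/def2-SVP in the gas phase, the geometries and harmonic frequencies too; both reaction energies are taken between the separate, relaxed molecules of the two sides, the reactant side's energy being taken off the product side's; each species counts as an ideal gas at 1 atm, 298.15 K. This step has an electronic reaction energy of 49.9 kcal/mol; in free energy it stands at 33.3 kcal/mol: a correction of -16.6 kcal/mol. One molecule ends as two, so vibration has turned into free motion: the entropy term alone comes to -13.9 kcal/mol; the rest of the correction, -2.7 kcal/mol, is zero-point energy and thermal enthalpy. Leaving the class aside and counting all 8,144 computed steps in which one molecule becomes two, none larger than 24 non-hydrogen atoms, the corrections have their median at -15.1 kcal/mol; -17.1 kcal/mol to -13.3 kcal/mol holds four in five; so a step of no known class is estimated by its electronic reaction energy less 15.1 kcal/mol, with 2.0 kcal/mol as the margin. The margin is too narrow for some kinds of splitting, though, which take off about 18 kcal/mol. Narrowed to this class (111 counted steps) the median correction is -16.4 kcal/mol and four in five fall between -16.9 kcal/mol and -15.7 kcal/mol; this step's own correction lies inside that range. For a further step of the class: take 16.4 kcal/mol off its electronic reaction energy to obtain the one in free energy; margin 0.7 kcal/mol, as far as that range reaches from the median; the margins told here describe the correction's spread, not the reaction energy's accuracy. Worked on this step, the rule by the count of molecules gives 34.8 kcal/mol; computed: 33.3 kcal/mol; 1.5 kcal/mol apart, inside the count's margin of 2.0 kcal/mol. Worked with the class's median, 49.9 kcal/mol less 16.4 kcal/mol comes to 33.5 kcal/mol, 0.2 kcal/mol from the computed 33.3 kcal/mol, inside the class's margin of 0.7 kcal/mol; the nearer estimate is the class's.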